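The groups beside the moving part come first. In `[CH2:5]([n:8]1c(n[n:1][c:3]1-[c:2]1[c:7](c2c(n[cH:4]1)c(ccc2)C(F)(F)F)NC1CC1)S)COC`, molecule A, a triazole ring carrying a thiol group joins a quinoline ring through the bond C3-C2. Of the four atoms beside the axis of molecule A, C7 bears a nitrogen substituent, C4 bears a hydrogen, N8 bears a methylene carbon and N1 is bare. The methylene carbon on N8 starts a methoxyethyl chain, and the nitrogen on C7 belongs to a cyclopropylamino group. The benzene half of the quinoline carries a trifluoromethyl group, out at the far edge of the ring system. The source of both energies and geometries is OrbMol v2 (a neural network potential). The second case, `[c:16]1(-[c:21]2[n:19](c(S)n[n:17]2)[CH2:22]COC)[cH:18]nc2c(cccc2[c:20]1[N:23]1C[C@H](C)O[C@@H](C1)C)C(F)(F)F`, molecule C, has the same triazole and quinoline frame, joined through C21-C16. Next to the axis of molecule C, N17 is bare, N19 bears a methylene carbon, C18 bears a hydrogen and C20 bears a nitrogen substituent. That nitrogen, N23, lies in a dimethylmorpholine ring, and the methylene carbon on N19 again starts a methoxyethyl chain. The third case, `c12c(cccc2)c([n:12](/N=C/c2c(nn(-c3ccc(cc3)C)c2)-c2ccncc2)[c:13](-[c:14]2[cH:15]ccc[c:9]2[O:10]C)[n:11]1)=O`, molecule B, has a different frame, in which a methoxyphenyl ring joins a quinazolinone through C14-C13. Of the four atoms beside the axis of molecule B, N12 bears a nitrogen substituent, N11 is bare, C9 bears a methoxy group and C15 bears a hydrogen. The nitrogen on N12 is part of an imine that leads out to a pyrazole ring, and that pyrazole carries a pyridine ring and a tolyl ring. The carbonyl group of the quinazolinone is bonded to N12, while N11 is bonded to the fused benzene ring. Each shows a rotation about the bond linking two aromatic rings, by way of the flat form. How do the barriers rank?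

Take the geometry first, one molecule at a time, beginning with the atoms that meet. At the transition state N8 of molecule A faces C4 and N1 faces C7. The twist about C3-C2 of molecule A is about 35° in the form it leaves, 6° in the transition structure and about 45° in the form it reaches. Where N8 of molecule A passes C4, H5···H4 closes to 1.84 Å at the saddle point. The same reading applies to the morpholine case. In the flat form of molecule C N19 lines up with C18, and N17 with C20. The angle between the two ring planes of molecule C moves from about 75° through 2° at the transition state to about 60°. A turn about C20-N23 of molecule C comes with the motion. Where N19 of molecule C passes C18, the nearest approach is H22···H18 at 1.85 Å. The potential stands in for ωB97M-V in def2-TZVPD. The quinazolinone case comes last, with its methoxy group on the passing ring. Going through the plane brings C9 of molecule B past N11 and C15 past N12. The twist about C14-C13 of molecule B reads 5° at the saddle, against about 60° in the form it leaves and about 70° in the form it reaches. Where C9 of molecule B passes N11, O10···N11 closes to 2.52 Å at the transition state.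

The energies follow in the same sequence. Barriers count from the starting form, in gas-phase electronic energy. The path of the cyclopropylamino compound crosses a saddle point 3.0 kcal/mol above the start for molecule A. A single starting conformer stands behind each barrier. The end of molecule A lies at 0.8 kcal/mol against the start, which counts as level. The morpholine path gives a 10.6 kcal/mol barrier for molecule C. End minus start of molecule C comes to 0.3 kcal/mol, and the two count as level. The quinazolinone path gives a barrier of 16.3 kcal/mol for molecule B. A single saddle point was located per molecule, and more may exist. The step of molecule B ends 2.0 kcal/mol above its start. The molecules differ in more than the groups next to the axis. Setting the values side by side answers the question. From the lowest barrier to the highest the order is molecule A, molecule C, molecule B.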